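Let us start with what the drawing of `C[O:4][N:7](C)[NH:6][N:5]=O` tells us. N7 sits in the middle: it carries a methyl group, the methoxy oxygen O4 and the neighbouring nitrogen N6. N6 bears one hydrogen and is bonded on its other side to N5, the nitrogen of the nitroso group, which is doubly bonded to its own oxygen. So we have a chain that runs O4, N7, N6, N5, with a methyl group on O4 and another on N7.

Now the products, `C[O:4][N:5]=O` and `[H]/[N:6]=[N:7]\C`. The methoxy oxygen ends up on the nitroso nitrogen, so O4-N5 forms. The chain comes apart at both of its outer links: N7-O4 breaks, and N6-N5 breaks. What remains between them, N7-N6, rises to a double bond. The hydrogen stays on N6 and the methyl group stays on N7. At the saddle point the reacting atoms form a ring of four atoms, O4, N7, N6 and N5.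

We write the whole step as `C[O:4][N:7](C)[NH:6][N:5]=O>>C[O:4][N:5]=O.[H]/[N:6]=[N:7]\C`. How high is the climb over such a saddle point, and how much does that number move when we change the level while keeping the same optimised structures? Before any number goes on the board we fix our convention: energies are given in electronic energy at B3LYP-D3(BJ)/def2-SVP in the gas phase, unless something else is named, and a barrier is counted from the minimum at the reactant end of the path.

We begin at the geometry's own level, where the calculation finds a 40.4 kcal/mol barrier in electronic energy above the minimum at the reactant end of the path at B3LYP-D3(BJ)/def2-SVP in the gas phase. The two ends of the path are separated by a reaction energy in electronic energy between the minima at the two ends of the path at B3LYP-D3(BJ)/def2-SVP in the gas phase that comes to -0.8 kcal/mol.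

What happens when we take the dispersion term away? The single points then give a 41.1 kcal/mol barrier in electronic energy above the minimum at the reactant end of the path at B3LYP/def2-SVP//B3LYP-D3(BJ)/def2-SVP in the gas phase. Put as a shift, at B3LYP-D3(BJ)/def2-SVP, in electronic energy, the D3(BJ) dispersion term moves the barrier, counted from the minimum at the reactant end of the path, by 0.7 kcal/mol, which counts as about the same.

Next on the board we have a 54.2 kcal/mol barrier in electronic energy above the minimum at the reactant end of the path at M06-2X/def2-TZVP//B3LYP-D3(BJ)/def2-SVP in the gas phase. As for the shift, set against B3LYP-D3(BJ)/def2-SVP, M06-2X/def2-TZVP//B3LYP-D3(BJ)/def2-SVP raises the barrier, counted from the minimum at the reactant end of the path, by 13.8 kcal/mol, both in electronic energy in the gas phase. For the two ends we get a reaction energy in electronic energy between the minima at the two ends of the path at M06-2X/def2-TZVP//B3LYP-D3(BJ)/def2-SVP in the gas phase that comes to -2.1 kcal/mol.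

Then the remaining level of our set, with a 49.7 kcal/mol barrier in electronic energy above the minimum at the reactant end of the path at ωB97M-V/def2-TZVP//B3LYP-D3(BJ)/def2-SVP in the gas phase. Between the ends of the path we note a reaction energy in electronic energy between the minima at the two ends of the path at ωB97M-V/def2-TZVP//B3LYP-D3(BJ)/def2-SVP in the gas phase that comes to -4.0 kcal/mol. And for the shift of the climb, set against B3LYP-D3(BJ)/def2-SVP, ωB97M-V/def2-TZVP//B3LYP-D3(BJ)/def2-SVP raises the barrier, counted from the minimum at the reactant end of the path, by 9.3 kcal/mol, both in electronic energy in the gas phase.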